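Let us put the two molecules on the board, `COC(=O)[N-:8]/[N+:1](C)=[N:3]/C` and `N#CC[C:9]#[CH:4]`, and begin with the bonds. Two new bonds have to be made, each from an end nitrogen of the chain of N8, N1 and N3 to a carbon of the triple bond C9-C4, and nothing has to break outright. What changes along the way is the pair of multiple bonds: N3-N1 drops to a single bond, and the triple bond C9-C4 drops to a double bond.

Let us look at the ends. N8 carries the formal minus charge and the methoxycarbonyl group, N1 in the middle carries the formal plus charge and a methyl group, and N3 carries a methyl group of its own. On the other molecule, C4 is the terminal carbon with its hydrogen, and C9 carries the cyanomethyl group.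

The two ends of one molecule can meet the two ends of the other in two ways. We draw path 2 as `COC(=O)[N-:8]/[N+:1](C)=[N:3]/C.N#CC[C:9]#[CH:4]>>COC(=O)[N:8]1[N:1](C)[N:3](C)[C:9](CC#N)=[CH:4]1`: here N3-C9 and N8-C4 form. We draw path 1 as `COC(=O)[N-:8]/[N+:1](C)=[N:3]/C.N#CC[C:9]#[CH:4]>>COC(=O)[N:8]1[N:1](C)[N:3](C)[CH:4]=[C:9]1CC#N`: here N3-C4 and N8-C9 form. Either way the product is a neutral ring of five atoms, three nitrogens in a row and two carbons. On path 2 that ring is `COC(=O)[N:8]1[CH:4]=[C:9](CC#N)[N:3](C)[N:1]1C`, with the cyanomethyl group on the carbon beside N3; on path 1 it is `COC(=O)[N:8]1[C:9](CC#N)=[CH:4][N:3](C)[N:1]1C`, with the cyanomethyl group on the carbon beside N8.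

For the bonds and atoms along the way we use one convention: the charges are IAO charges and the bond orders are of Wiberg's kind, in the IAO basis, at B3LYP-D3(BJ)/def2-SVP. Now the questions we want to put. How far have the new bonds come at each saddle point? How high is each barrier above the separated molecules? And what differs between the two saddle points?

We take path 2, with N3-C9 and N8-C4 on the way. In the calculation, the two forming bonds have made 31% of their change in bond order on average at the transition state of path 2. This saddle point also shows a synchronicity of 0.87 at the transition state of path 2.

Now we turn to path 1, with N3-C4 and N8-C9 on the way. Here the two forming bonds have made 31% of their change in bond order on average at the transition state of path 1, and at the transition state of path 1, N3-C4 and N8-C9 are about equally far along. This saddle point has a synchronicity of 0.97 at the transition state of path 1. And where do the two saddle points stand between the starting molecules and the rings? The transition state is early in both paths.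

Now we come to the energies. The level is ωB97M-V/def2-TZVP//B3LYP-D3(BJ)/def2-SVP in the gas phase, the energies are given in electronic energy and a barrier is counted from the separated molecules, unless something else is named. We set the two paths side by side: the barrier in electronic energy above the separated molecules at ωB97M-V/def2-TZVP//B3LYP-D3(BJ)/def2-SVP in the gas phase on path 2, 11.0 kcal/mol, and that on path 1, 11.8 kcal/mol, are about the same. Put as a gap, the barrier in electronic energy above the separated molecules at ωB97M-V/def2-TZVP//B3LYP-D3(BJ)/def2-SVP in the gas phase of path 1 and that of path 2 lie 0.8 kcal/mol apart, which counts as about the same. On these two barriers, path 2 and path 1 lie too close to name a winner.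

What differs between the two saddle points? We start with the balance between the two new bonds of each path: the synchronicity at the transition state of path 2, 0.87, is smaller than that at the transition state of path 1, 0.97. Then we look at N8, the nitrogen with the methoxycarbonyl group: the charge on N8 at the transition state of path 2, -0.22 e, is more positive than that at the transition state of path 1, -0.25 e. The carbons of the former triple bond come next. On path 2, the calculation has a charge of -0.07 e on C9 at the transition state of path 2 and a charge of -0.15 e on C4. On path 1, it has a charge of 0.01 e on C9 at the transition state of path 1 and a charge of -0.21 e on C4.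

And the two rings at the end of each path? The reaction energy in electronic energy between the separate, relaxed molecules of the two sides at ωB97M-V/def2-TZVP//B3LYP-D3(BJ)/def2-SVP in the gas phase on path 2, -66.4 kcal/mol, is higher than that on path 1, -67.7 kcal/mol. We take one last look at the barriers: the barrier in electronic energy above the separated molecules at B3LYP-D3(BJ)/def2-SVP in the gas phase on path 2, 4.0 kcal/mol, and that on path 1, 4.7 kcal/mol, are about the same.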